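`c1coc([C:4]2=[CH:8][CH:2]=[CH:6][C@H:3]2[SiH3:9])c1>>c1coc([C@@:4]2([SiH3:9])[CH:3]=[CH:6][CH:2]=[CH:8]2)c1`

`CO[C:4]1=[CH:8][CH:2]=[CH:6][C@@H:3]1[SiH3:9]>>CO[C@@:4]1([SiH3:9])[CH:8]=[CH:2][CH:6]=[CH:3]1`

The two reactions drawn here belong to one class: read from left to right, each is a [1,5]-sigmatropic shift of a silyl group around a cyclopentadiene ring.

Common to the 2-furyl member and the methoxy member is the skeleton: a five-membered ring of carbon atoms carrying a silyl group. The labels are common to both drawings too: the ring runs C3, C4, C8, C2, C6 and back to C3. In each reactant C3 is the one saturated ring carbon, bearing the silyl group and a hydrogen, and the double bonds are C4-C8 and C2-C6. In both reactions Si9-C4 forms and Si9-C3 breaks, so the silyl group passes from C3 to the neighbouring ring atom C4. C3-C6 and C8-C2 rise to double bonds, while C4-C8 and C2-C6 drop to single bonds.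

The one group that is changed is the substituent on C4, and it sits directly on an atom that gains a bond. In the 2-furyl member that group is a furan ring joined to C4 through the ring carbon next to its oxygen; in the methoxy member it is a methyl group joined to C4 through oxygen. Each product is a cyclopentadiene in which C4 is the saturated ring carbon, bearing the silyl group and the changed group, and C3 keeps its hydrogen.

Either member's barrier starts from the reactant at its lowest located minimum; at 1.0 kcal/mol or less a gap counts as too close to call; the numbers compared are electronic energies at B3LYP-D3(BJ)/def2-SVP; each structure is the one optimised in the gas phase, with the solvent model added by a single-point calculation.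

In the gas phase, the 2-furyl member has a barrier of 18.2 kcal/mol and the methoxy member one of 20.9 kcal/mol; the 2-furyl member's is the lower by 2.7 kcal/mol.

For the 2-furyl member the barrier in a conductor-like polarizable continuum model of acetonitrile is 18.5 kcal/mol, for the methoxy member it is 20.9 kcal/mol; between the two lies a gap of 2.4 kcal/mol, the 2-furyl member being the lower.

From the gas phase to the conductor-like model of acetonitrile the 2-furyl member's barrier moves by +0.3 kcal/mol and the methoxy member's by 0.0 kcal/mol; taken as the methoxy member's barrier less the 2-furyl member's, the gap is +2.7 kcal/mol in the gas phase and +2.4 kcal/mol in the conductor-like model of acetonitrile, a move of 0.3 kcal/mol.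

Taking the counted pairs of the class together, 132 pairs of 107 reactions, barriers move by 0.1 kcal/mol in the median, gaps by 0.2 kcal/mol, each taken without its sign; in eight of ten pairs the gap moves by 0.5 kcal/mol at most; of the 98 pairs whose gap is called in the gas phase, the order in the conductor-like model of acetonitrile is the same in 95, the reverse in none and too close to call in 3; the count takes in this pair too.

As for a further pair of this class, the gap in the conductor-like model of acetonitrile is estimated as the gap in the gas phase, plus or minus 0.5 kcal/mol in eight cases of ten; a barrier by itself moves by 0.1 kcal/mol in the median, no further than a gap (0.2 kcal/mol); what is counted is what the change of medium does to a pair's gap, not the error of the continuum model.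

Worked on this pair: a move of 0.3 kcal/mol, within the allowance of 0.5 kcal/mol; the 2-furyl member has the lower barrier in the gas phase and in the conductor-like model of acetonitrile alike: the order holds.

How often such an estimate holds was counted on some computed cases of the class; for further cases it may hold less often.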